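`CCC[C:8]([CH:5]=[CH2:7])=[CH2:2].O=[N+]([O-])[CH:4]=[CH2:3]`

Start with the groups on the drawing. A propyl chain sits on C8, which stands next to C2 and C5, and a nitro group sits on C4, which stands next to C3. C2 and C7 are the two bare methylene ends of the diene unit. The step as drawn is `CCC[C:8]([CH:5]=[CH2:7])=[CH2:2].O=[N+]([O-])[CH:4]=[CH2:3]>>CCC[C:8]1=[CH:5][CH2:7][C@@H:4]([N+](=O)[O-])[CH2:3][CH2:2]1`. The step drawn here, read from left to right, is a Diels-Alder reaction. Partner A is `[CH2:7]=[CH:5][C:8](=[CH2:2])CCC`, which bears C2, C5, C7 and C8, and partner B is `[CH2:3]=[CH:4][N+](=O)[O-]`, which bears C3 and C4.

Two bonds form, C7-C4 and C2-C3, and a ring of six carbons closes. C5-C8 rises to a double bond. C7-C5 drops to a single bond, C8-C2 drops to a single bond and C4-C3 drops to a single bond.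

What should the two groups do to this pairing? The forecaster reasoned that the propyl group would enlarge the orbital coefficient at C2 and make it the most nucleophilic end of the diene. It reasoned that the nitro group would pull electron density away from C3 and make it the electrophilic end of partner B. The forecaster concluded that C2-C3 would be further along at the transition state, with C7-C4 still long. The forecaster guessed a length for each of these two bonds on that picture. The forecaster expected a low barrier because the nitro group should activate partner B strongly and the alkyl group should make partner A somewhat electron-rich.

Turn now to the transition state, the exo one, with the reacting atoms in a ring of six. The optimised structure has C7-C4 at 2.48 Å and C2-C3 at 2.09 Å at the transition state. On the distance to the nitro-bearing carbon, the forecast of 2.55 Å for C7-C4 proved 0.07 Å too long, which counts as a hit. The forecast of 2.06 Å for C2-C3 proved 0.03 Å too short, which counts as a hit. For scale, the product ring has a C7-C4 distance of 1.55 Å at the product end of the path and a C2-C3 distance of 1.54 Å.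

The bond orders are of Wiberg's kind, in the IAO basis and the charges are IAO charges, at B3LYP-D3(BJ)/def2-SVP. How far has each new bond come? The bond order of C2-C3 at the transition state, 0.44, is larger than that of C7-C4, 0.24. C7-C4 has made 24% of its change in bond order at the transition state, and C2-C3 has made 43% of its change in bond order. The blind forecast that C2-C3 would be further along than C7-C4 at the transition state holds: at the transition state, C7-C4 is less advanced than C2-C3.

Where between the two ends does this structure lie? This is an early transition state, and on average the two forming bonds stand at 34% of their change in bond order at the transition state. The saddle point has a single imaginary frequency of 426i cm-1, and the path has a single stage.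

Which way does charge flow between the two molecules? Partner A has given up 0.17 e of charge at the transition state, and partner B has taken up 0.17 e of charge at the transition state. The frontier orbitals of the separate molecules sit alongside this: the gap from the HOMO of partner A to the LUMO of partner B at B3LYP-D3(BJ)/def2-SVP, 3.7 eV, is smaller than the gap from the HOMO of partner B to the LUMO of partner A at B3LYP-D3(BJ)/def2-SVP, 7.4 eV.

That leaves the energy. For these numbers, the setting, unless another is named: enthalpy, ωB97M-V/def2-TZVP//B3LYP-D3(BJ)/def2-SVP, the gas phase, with a barrier measured from the separated molecules. The climb to the transition state is a barrier that comes to 15.7 kcal/mol above the separated molecules, in enthalpy at ωB97M-V/def2-TZVP//B3LYP-D3(BJ)/def2-SVP in the gas phase. The blind forecast of 16.5 kcal/mol for the barrier in enthalpy above the separated molecules at ωB97M-V/def2-TZVP//B3LYP-D3(BJ)/def2-SVP in the gas phase proved 0.8 kcal/mol too high, which counts as a hit. The step ends with a -47.9 kcal/mol reaction energy between the separate, relaxed molecules of the two sides, in enthalpy at ωB97M-V/def2-TZVP//B3LYP-D3(BJ)/def2-SVP in the gas phase.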